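Which bonds change in `C[C:8](C)=[S+:6][O-:1].CC(C)(C)[C:3]#[C:7]C>>CC(C)(C)[C:3]1=[C:7](C)[O:1][S:6][C:8]1(C)C`, and how high is the barrier of this step?

Let us begin with what has to be made. Two bonds form: C8-C3 and O1-C7. Alongside them, C8-S6 drops to a single bond and C3-C7 drops to a double bond. No pair of atoms joined at the start comes apart, so this is a reaction of bonds made and bonds thinned, with nothing lost.

Now read the partners slowly. In `C[C:8](C)=[S+:6][O-:1]`, S6 stands between C8 and O1. C8 carries two methyl groups and a double bond to S6; S6 bears a formal positive charge and a single bond to O1; O1 bears a formal negative charge. The two ends of that unit are C8 and O1. In `C[C:7]#[C:3]C(C)(C)C`, a triple bond links C3 and C7, with the tert-butyl group on C3 and a methyl group on C7.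

The drawing fixes the pairing: C8 goes to the carbon with the tert-butyl group, and O1 goes to the carbon with the methyl group. Count the bonds at C3. It starts with three to C7 and one to the tert-butyl group, and it ends with two to C7, one to the tert-butyl group and one to C8. C7 does the same with its methyl group and O1.

Walk around the product `C[C:7]1=[C:3](C(C)(C)C)[C:8](C)(C)[S:6][O:1]1`: from C3 to C7, on to O1, to S6, to C8 and back to C3, a ring of five atoms with its carbon-carbon double bond between C3 and C7. The formal charges on S6 and O1 are gone, and S6 now has two single bonds, one to O1 and one to C8.

C8-C3 and O1-C7 form in the same step, and at the saddle point the reacting atoms form a ring of five atoms.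

Each number in a solvent rests on single points at the gas-phase geometries, in electronic energy at B3LYP-D3(BJ)/def2-SVP, and is set against the gas phase; the barrier is counted from the complex of the two partners; up to 0.5 kcal/mol counts as about the same.

The calculation gives this step a barrier of 27.0 kcal/mol in the gas phase.

With the conductor-like model, acetonitrile raises the barrier by 2.0 kcal/mol; toluene raises it by 1.1 kcal/mol.

With SMD, acetonitrile raises the barrier by 2.0 kcal/mol; toluene raises it by 1.1 kcal/mol.

The conductor-like model and SMD lie within 0.5 kcal/mol of each other in the barrier, for each solvent.

The charges are IAO charges.

The labelled atoms are S6 and O1 of the charged unit, C8 with its two methyl groups, and C3 and C7 of the triple bond; at them C8-C3 and O1-C7 form, C8-S6 drops to a single bond, C3-C7 drops to a double bond, and S6-O1 is drawn single on both sides.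

The labelled atoms bear 0.35 e less charge, whatever its sign, at the transition state than at the reactant end of the path.

Of every 100 steps computed alike whose labelled atoms bear over 0.10 e less charge, signs aside, at the transition state, acetonitrile in the conductor-like model lowers the barrier in 31, leaves it about the same in 35 and raises it in 34: this step is one of the 34 with the higher barrier; in SMD acetonitrile raises this step's barrier. The def2-SVP basis is too small for the bonds of oxidised sulfur. B3LYP-D3(BJ)/def2-SVP puts this step's gas-phase barrier too low: on the same geometries ωB97M-V/def2-TZVP gives 34.2 kcal/mol.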